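`CCCc1ccc(-[c:5]2[n:3][s:9][c:1](=O)[o:4]2)cc1`

The bonds to be made and broken all lie among the labelled atoms C5, N3, S9, C1 and O4 of the reaction `CCCc1ccc(-[c:5]2[n:3][s:9][c:1](=O)[o:4]2)cc1>>CCCc1ccc([C:5]#[N+:3][S-:9])cc1.O=[C:1]=[O:4]`. The step drawn here, read from left to right, is a loss of carbon dioxide from a 1,3,4-oxathiazol-2-one to a nitrile sulfide.

The reactant `CCCc1ccc(-[c:5]2[n:3][s:9][c:1](=O)[o:4]2)cc1` is a neutral molecule built on a five-membered ring. Going round that ring, C5 is joined to N3, N3 to S9, S9 to C1, C1 to O4, and O4 back to C5. The ring thus holds three different heteroatoms, with the nitrogen and the sulfur adjacent to one another and O4 between the two ring carbons. C1 is a carbonyl carbon: besides its ring neighbours S9 and O4, it bears an unlabelled exocyclic oxygen through a double bond. C5 carries the only substituent on the ring, a benzene ring with a propyl chain at its para position. N3 and S9 bear nothing beyond their ring neighbours.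

Two ring bonds break, C5-O4 and S9-C1, and the ring opens into two separate molecules. Both of the other changes are gains in bond order between atoms that are already joined. C1-O4 rises to a double bond. C5-N3, the double bond of the ring as drawn, rises to a triple bond. The nitrogen-sulfur bond stays in place as drawn. In `CCCc1ccc([C:5]#[N+:3][S-:9])cc1`, the new triple bond links C5, which still bears the aryl group, to N3, which now carries a formal positive charge, while S9 is a terminal atom with a formal negative charge. In `O=[C:1]=[O:4]`, C1 bears two double bonds to oxygen, one of them to O4.

Barriers from the reactant at its lowest located minimum, in electronic energy, in the gas phase, on geometries optimised at B3LYP-D3(BJ)/def2-SVP. This step's barrier reads 39.9 kcal/mol at M06-2X/def2-TZVP and 41.0 kcal/mol at ωB97M-V/def2-TZVP, a move by +1.1 kcal/mol. In its class, 170 steps computed alike, the same change comes to +1.1 kcal/mol in the median and to between +0.7 kcal/mol and +1.2 kcal/mol in eight of ten: this step lies inside that span. Add the class's median to a barrier at M06-2X/def2-TZVP: in eight of ten or more of these steps the sum lay within 0.4 kcal/mol of the barrier at ωB97M-V/def2-TZVP; on a next step of the class allow for as much. For this step too the sum came within the allowance: 41.0 kcal/mol, 0.0 kcal/mol from its barrier at ωB97M-V/def2-TZVP; without the median added the miss is 1.1 kcal/mol; this step is one of the 170 steps counted.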